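Let us put the two partners on the board, `C[C:5](N)=[O:3]` and `N/[CH:1]=[CH:8]\[OH:7]`, and read what sits where. C5 carries a methyl group, an amino group and the doubly bonded O3. In the other partner C1 carries an amino group and is doubly bonded to C8, and C8 carries the hydroxyl oxygen O7 with H7 on it. The product is `C[C:5](N)([OH:3])[CH:1](N)[CH:8]=[O:7]`. Two bonds are new and one is lost. C5-C1 forms. O3-H7 forms. O7-H7 breaks. As drawn, C8-C1 drops to a single bond, C8-O7 rises to a double bond, and C5-O3 drops to a single bond. Counting round C1, C8, O7, H7, O3 and C5, we have a ring of six atoms at the transition state.

What would one expect from the drawing alone? A forecaster who saw only the structures reasoned that C5 should be a weak electrophile, since the neighbouring nitrogen was thought to feed the carbonyl group already. It reasoned that the product would give up the stabilisation of the amide and the conjugation of the enol, so the step should run uphill and the barrier should be high for a neutral pair. The forecaster inferred that an uphill step should place the transition state late. Within the proton shuttle it expected the old bond to O7 to lengthen before the new bond to O3 had any strength, since O3 would become basic only once C5 had been pyramidalised by C1. The forecaster pictured the whole motion as uneven but continuous, and it expected no hidden intermediate.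

Now we walk the path. Two conventions before we start: what follows is electronic energy at B3LYP-D3(BJ)/def2-SVP in the gas phase wherever nothing else is named, with each barrier counted from the complex of the two partners, and by bond order is meant the Wiberg bond order in the IAO basis, by charge the IAO charge.

We begin at the reactant end and look at where H7 stands between its two oxygens and how wide the gap between the two carbons is: at 3% of the stretch of the path in which the bonds change the electronic energy at B3LYP-D3(BJ)/def2-SVP in the gas phase is 9.3 kcal/mol above the complex of the two partners, with C5-C1 at 2.70 Å (bond order 0.03), O3-H7 at 1.61 Å (0.14), O7-H7 at 0.99 Å (0.73).

Next we ask how high the top is. The calculation gives a barrier of 28.4 kcal/mol in electronic energy above the complex of the two partners at B3LYP-D3(BJ)/def2-SVP in the gas phase. On the same geometry it gives a barrier of 31.9 kcal/mol in electronic energy above the complex of the two partners at ωB97M-V/def2-TZVP//B3LYP-D3(BJ)/def2-SVP in the gas phase. On the height, the blind forecast of 30.0 kcal/mol for the barrier in electronic energy above the complex of the two partners at B3LYP-D3(BJ)/def2-SVP in the gas phase came out 1.6 kcal/mol too high, which counts as a hit.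

Where on the path does that top lie? By the calculation, the transition state comes at 48% of the stretch of the path in which the bonds change. On its position, the blind forecast that the transition state would be late holds: judged by how far the bond changes have come, the transition state is late.

Which of the three bonds moves when? For the carbon-carbon bond against the proton, along the path O3-H7 changes before C5-C1. Within the shuttle itself, the blind forecast that O7-H7 would change before O3-H7 along the path does not hold: along the path O7-H7 and O3-H7 change together.

Now to the product end, where we look at the same three distances again, with an eye on the carbon-carbon bond: at 98% of the stretch of the path in which the bonds change the electronic energy at B3LYP-D3(BJ)/def2-SVP in the gas phase is 17.4 kcal/mol above the complex of the two partners, with C5-C1 at 1.70 Å (bond order 0.81), O3-H7 at 0.97 Å (0.79), O7-H7 at 1.80 Å (0.07).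

One question is left on the board, whether anything interrupts the walk between these two ends, and here the blind forecast that the path would run in one stage holds: the path has a single stage.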